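Take the step as drawn, `CC(C)O[C@@H]1C[C@H:9]2[N:7]=[N:3][C@:8]1(C)[N:2]=[N:6]2>>CC(C)O[C@@H]1C[CH:9]=[N:7][N:3]=[C:8]1C.[N:6]#[N:2]`, and ask what sits on the reacting atoms. C8 carries a methyl group and is joined to the ring carbon that bears the isopropoxy group. C9 carries one hydrogen and is joined to a methylene group. Between C8 and C9 run two azo bridges, N2-N6 and N7-N3. Comparing the two sides, C8-N2 and N6-C9 break, and N2-N6 ends as the triple bond of dinitrogen. C8-N3 and C9-N7 each rise to a double bond, while N7-N3 drops to a single bond. The ring left behind in `CC1=NN=CC[C@H]1OC(C)C` has six members.

The step drawn here, read from left to right, is a retro-Diels-Alder loss of dinitrogen from the bicyclic adduct of an azine and an alkene.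

What could be foretold from the drawing alone? The forecaster thought this loss of dinitrogen very easy. The forecaster expected the two azo bridges to repel each other, and it reasoned that the leaving bridge would gain bonding as its double bond became a triple bond. The forecaster expected the opening of the bicyclic framework, the new triple bond and a conjugated azine in the ring to push the reaction energy the same way, toward the negative.

A sceptic wants the terms settled before any figure: energies are given in electronic energy at ωB97M-V/def2-TZVP//B3LYP-D3(BJ)/def2-SVP in the gas phase, unless something else is named, and a barrier is counted from the reactant at its lowest located minimum. How high, then, is the pass? The calculation places it at a barrier of 11.8 kcal/mol in electronic energy above the reactant at its lowest located minimum at ωB97M-V/def2-TZVP//B3LYP-D3(BJ)/def2-SVP in the gas phase. The blind forecast of 14.0 kcal/mol for the barrier in electronic energy above the reactant at its lowest located minimum at ωB97M-V/def2-TZVP//B3LYP-D3(BJ)/def2-SVP in the gas phase was 2.2 kcal/mol too high.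

Is that one figure the whole answer? Zero-point energy is the vibrational energy that a molecule keeps even in its lowest state. Including that term brings a barrier of 9.9 kcal/mol in electronic energy with zero-point energy above the reactant at its lowest located minimum at ωB97M-V/def2-TZVP//B3LYP-D3(BJ)/def2-SVP in the gas phase. The next correction brings a barrier of 10.2 kcal/mol in enthalpy above the reactant at its lowest located minimum at ωB97M-V/def2-TZVP//B3LYP-D3(BJ)/def2-SVP in the gas phase. One correction further stands a barrier of 9.5 kcal/mol in free energy (harmonic, 1 atm) above the reactant at its lowest located minimum at ωB97M-V/def2-TZVP//B3LYP-D3(BJ)/def2-SVP in the gas phase. What of the soft vibrations? Their treatment gives a barrier of 9.6 kcal/mol in free energy (low modes after Grimme, 1 atm) above the reactant at its lowest located minimum at ωB97M-V/def2-TZVP//B3LYP-D3(BJ)/def2-SVP in the gas phase. And the standard state? Changing it gives a barrier of 9.5 kcal/mol in free energy (harmonic, 1 M) above the reactant at its lowest located minimum at ωB97M-V/def2-TZVP//B3LYP-D3(BJ)/def2-SVP in the gas phase. With both changes in place, the answer is a barrier of 9.6 kcal/mol in free energy (low modes after Grimme, 1 M) above the reactant at its lowest located minimum at ωB97M-V/def2-TZVP//B3LYP-D3(BJ)/def2-SVP in the gas phase.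

What happens if the structures stay and only the method for the energy changes? With the saddle point and the minima on both sides kept as optimised at B3LYP-D3(BJ)/def2-SVP, the barrier in electronic energy above the reactant at its lowest located minimum in the gas phase comes to 8.9 kcal/mol at B3LYP-D3(BJ)/def2-SVP, 8.9 kcal/mol at B3LYP-D3(BJ)/6-31G(d), 10.6 kcal/mol at M06-2X/def2-TZVP, 12.1 kcal/mol at PBE0-D3(BJ)/def2-SVP and 11.8 kcal/mol at ωB97M-V/def2-TZVP. Taken one at a time, going from B3LYP-D3(BJ)/def2-SVP to B3LYP-D3(BJ)/6-31G(d)//B3LYP-D3(BJ)/def2-SVP, in electronic energy in the gas phase, moves the barrier, counted from the reactant at its lowest located minimum, by 0.0 kcal/mol, which counts as about the same. Next, going from B3LYP-D3(BJ)/def2-SVP to M06-2X/def2-TZVP//B3LYP-D3(BJ)/def2-SVP, in electronic energy in the gas phase, raises the barrier, counted from the reactant at its lowest located minimum, by 1.7 kcal/mol. Then, going from B3LYP-D3(BJ)/def2-SVP to PBE0-D3(BJ)/def2-SVP//B3LYP-D3(BJ)/def2-SVP, in electronic energy in the gas phase, raises the barrier, counted from the reactant at its lowest located minimum, by 3.2 kcal/mol.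

Does a surrounding continuum move the pass? Going from the gas phase to a conductor-like polarizable continuum model of acetonitrile at B3LYP-D3(BJ)/def2-SVP, in electronic energy, moves the barrier, counted from the reactant at its lowest located minimum, by 0.0 kcal/mol, which counts as about the same, and going from the gas phase to the SMD (solvation model based on density) continuum model of acetonitrile at B3LYP-D3(BJ)/def2-SVP, in electronic energy, moves the barrier, counted from the reactant at its lowest located minimum, by 0.3 kcal/mol, which counts as about the same. For the second solvent, going from the gas phase to a conductor-like polarizable continuum model of toluene at B3LYP-D3(BJ)/def2-SVP, in electronic energy, moves the barrier, counted from the reactant at its lowest located minimum, by 0.1 kcal/mol, which counts as about the same, and going from the gas phase to the SMD (solvation model based on density) continuum model of toluene at B3LYP-D3(BJ)/def2-SVP, in electronic energy, moves the barrier, counted from the reactant at its lowest located minimum, by 0.2 kcal/mol, which counts as about the same.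

Where does the step lead? The calculation arrives at a reaction energy in electronic energy between the minima at the two ends of the path at ωB97M-V/def2-TZVP//B3LYP-D3(BJ)/def2-SVP in the gas phase that comes to -37.2 kcal/mol. Beside it stands a reaction energy in electronic energy between the minima at the two ends of the path at B3LYP-D3(BJ)/def2-SVP in the gas phase that comes to -35.4 kcal/mol. One further figure remains, a reaction energy in electronic energy between the separate, relaxed molecules of the two sides at ωB97M-V/def2-TZVP//B3LYP-D3(BJ)/def2-SVP in the gas phase that comes to -35.6 kcal/mol. The blind forecast of -52.0 kcal/mol for the reaction energy in electronic energy between the separate, relaxed molecules of the two sides at ωB97M-V/def2-TZVP//B3LYP-D3(BJ)/def2-SVP in the gas phase was 16.4 kcal/mol too low.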